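`O=C1CC[N+:8](=[CH2:4])[N-:3]1.C[Se][CH:1]=[CH2:2]`

What happens to this reaction when the methyl group on C1 gives way to a methylseleno group?

The bonds to make can be read off the labelled reaction `O=C1CC[N+:8](=[CH2:4])[N-:3]1.C[Se][CH:1]=[CH2:2]>>C[Se][C@H:1]1[N:3]2C(=O)CC[N:8]2[CH2:4][CH2:2]1`: C4-C2 forms, N3-C1 forms, and C4-N8 and C2-C1 each drop to a single bond. The partner `C=[N+]1CCC(=O)[N-]1` is the same in both members. The alkene is `C=C[Se]C` in the methylseleno member and `C=CC` in the methyl member. The products are `C[Se][C@@H]1CCN2CCC(=O)N12` and `C[C@H]1CCN2CCC(=O)N12`.

Now find the change. The varied group sits on C1, an atom that itself gains a bond. In the methylseleno member a selenium atom is bonded directly to C1, and in the methyl member a carbon atom is. C2, the other alkene carbon, bears no substituent. That leaves two questions for us. What does the swap do to the barrier? And what does it do to the bond closing at C1 and to the one closing at C2?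

Let us take the barrier to begin with. Here the level is ωB97M-V/def2-TZVP//B3LYP-D3(BJ)/def2-SVP in the gas phase, energies are told in electronic energy and a barrier is measured from the separated molecules, save where something else is named. In the calculation, going from the methyl member to the methylseleno member lowers the barrier in electronic energy above the separated molecules at ωB97M-V/def2-TZVP//B3LYP-D3(BJ)/def2-SVP in the gas phase by 1.4 kcal/mol, from 8.3 kcal/mol to 6.9 kcal/mol.

Next we look inside each transition state, one bond at a time. By bond order is meant the Wiberg bond order in the IAO basis, at B3LYP-D3(BJ)/def2-SVP. Start with N3-C1, the bond that closes at the carbon carrying the group. The share of its change in bond order that N3-C1 has made at the transition state of the methyl member, 26%, is larger than that at the transition state of the methylseleno member, 20%. Then turn to C4-C2, which closes at the unsubstituted alkene carbon. The share of its change in bond order that C4-C2 has made at the transition state of the methyl member, 39%, is smaller than that at the transition state of the methylseleno member, 45%. Within the methylseleno member, the two new bonds compare directly: at the transition state of the methylseleno member, C4-C2 is further along than N3-C1.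

Now consider both bonds at once: the mean share of their change in bond order that the two forming bonds have made at the transition state of the methyl member, 33%, and that at the transition state of the methylseleno member, 33%, are about the same. How evenly do the two bonds change in each member? The calculation answers with a single measure for each: the synchronicity at the transition state of the methyl member, 0.80, is larger than that at the transition state of the methylseleno member, 0.62. Where do these saddle points stand on the path? The transition state is early in both members.

And where does the step end? The reaction energy in electronic energy between the separate, relaxed molecules of the two sides at ωB97M-V/def2-TZVP//B3LYP-D3(BJ)/def2-SVP in the gas phase for the methyl member, -46.7 kcal/mol, and that for the methylseleno member, -46.0 kcal/mol, are about the same.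

One last look at the barriers, this time at the level of the geometries: the barrier in electronic energy above the separated molecules at B3LYP-D3(BJ)/def2-SVP in the gas phase for the methylseleno member, 0.5 kcal/mol, is lower than that for the methyl member, 3.5 kcal/mol.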